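The drawing reads `Clc1ccccc1C[C:9]#[CH:8].C[BH:1]C>>C[B:1](C)/[CH:8]=[CH:9]/Cc1ccccc1Cl`. On the left stands a carbon-carbon triple bond at the end of a chain. C8 carries one hydrogen, and C9 carries a methylene group that leads on to a benzene ring with chlorine on the neighbouring ring carbon. Beside it, B1 carries two methyl groups and H1. Partner A is `[CH:8]#[C:9]Cc1ccccc1Cl`, which bears C8 and C9, and partner B is `C[BH:1]C`, which bears B1 and H1. As drawn, from left to right, this step is a hydroboration of an alkyne by a free monomeric borane, boron and hydrogen adding to one side over four centres.

The drawing also names the bonds at stake: C8-B1 forms, C9-H1 forms and B1-H1 breaks. In the product, B1 is joined to C8, the former H1 is joined to C9, and the two carbons are drawn with a double bond between them. How far apart do these atoms stand at the saddle point?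

The optimised structure there has C8-B1 at 1.77 Å and C9-H1 at 1.87 Å and B1-H1 at 1.25 Å at the transition state. For comparison, the path starts from B1-H1 measuring 1.21 Å at the reactant end of the path and finishes with C8-B1 measuring 1.56 Å at the product end of the path and C9-H1 measuring 1.10 Å.

How far has each bond come by that point? By bond order is meant the Wiberg bond order in the IAO basis, by charge the IAO charge, at B3LYP-D3(BJ)/def2-SVP. C8-B1 stands at 49% of its change in bond order at the transition state; C9-H1 stands at 12% of its change in bond order; B1-H1 stands at 20% of its change in bond order. The three forming and breaking bonds have made 27% of their change in bond order on average, and this is an early transition state.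

Which of the two new bonds moves ahead along the path? Along the path C8-B1 changes before C9-H1, and the path runs in one stage. And what of the link between the two carbons, drawn triple on the left and double on the right? The saddle point has a bond order of 2.30 for C8-C9 at the transition state.

Which partner gives electrons to the other? Partner A has given up 0.25 e of charge at the transition state, and partner B has taken up 0.25 e of charge at the transition state. And which pair of frontier orbitals stands closer in energy? The gap from the HOMO of partner B to the LUMO of partner A at B3LYP-D3(BJ)/def2-SVP, 7.7 eV, is larger than the gap from the HOMO of partner A to the LUMO of partner B at B3LYP-D3(BJ)/def2-SVP, 6.1 eV.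

How high is the barrier? The level is PBE0-D3(BJ)/def2-SVP//B3LYP-D3(BJ)/def2-SVP in the gas phase, the energies are given in electronic energy and a barrier is counted from the separated molecules, unless something else is named. The calculation arrives at a barrier that comes to -5.6 kcal/mol in electronic energy above the separated molecules at PBE0-D3(BJ)/def2-SVP//B3LYP-D3(BJ)/def2-SVP in the gas phase. Next comes a barrier that comes to -1.0 kcal/mol in electronic energy above the complex of the two partners at PBE0-D3(BJ)/def2-SVP//B3LYP-D3(BJ)/def2-SVP in the gas phase. The depth of the complex is no sharp number here: in a double-zeta basis close partners borrow each other's basis functions, and that lowers both the complex and the transition state by a few kcal/mol against the separated molecules.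

What does it cost to bend each partner into shape, and what comes back once they meet? The electronic distortion energy of partner B at B3LYP-D3(BJ)/def2-SVP in the gas phase, 19.9 kcal/mol, is larger than that of partner A, 8.2 kcal/mol. Against that cost stands an electronic interaction energy of -28.2 kcal/mol between the two distorted partners at the transition state at B3LYP-D3(BJ)/def2-SVP in the gas phase.

Where does the step end? It ends at `CB(C)/C=C/Cc1ccccc1Cl`, with a -58.6 kcal/mol reaction energy in electronic energy between the separate, relaxed molecules of the two sides at PBE0-D3(BJ)/def2-SVP//B3LYP-D3(BJ)/def2-SVP in the gas phase. For steps of this kind the more reliable ωB97M-V/def2-TZVP puts the reaction energy about 8 kcal/mol higher than PBE0-D3(BJ)/def2-SVP does, which would make it about -51 kcal/mol for this step. ωB97M-V/def2-TZVP also gives this step a barrier of 5.9 kcal/mol above the complex of the two partners.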